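The forecaster could see the structures, the bonds that change, the level, the medium and what was asked; it could see no number of the calculation. The step as drawn is `CC(C)[S:2][O:4][CH2:6][C:7]#[C:8]C(C)(C)C>>CC(C)[S@@:2](=[O:4])[C:8](C(C)(C)C)=[C:7]=[CH2:6]`. The step drawn here, read from left to right, is a [2,3]-sigmatropic rearrangement of a propargylic sulfenate to an allenyl sulfoxide.

On the left side, S2 carries the isopropyl group and is bonded to O4, O4 is bonded to the methylene carbon C6, C6 is bonded to C7, and C7 is joined by a triple bond to C8, which bears the tert-butyl group. On the right side, S2 is bonded to C8 and doubly bonded to O4, while C8, C7 and C6 make up the allene with a methylene end. C8-S2 forms and C6-O4 breaks. C8-C7 goes from a triple bond as drawn to a double bond, C7-C6 gains double-bond character, and O4-S2 rises to a double bond. The tert-butyl group stays on C8 and the isopropyl group stays on S2, so these two groups end up on the atoms of the new bond.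

The forecaster pictured S2, O4, C6, C7 and C8 as a ring of five atoms at the transition state. It reasoned that sulfur would reach over to C8 while C6-O4 would loosen. The forecaster judged the step strongly downhill, trading a weak sulfur-oxygen single bond for a robust sulfoxide bond and a carbon-sulfur bond. It concluded that a product lying well below the reactant should give an early transition state. At such a point C6-O4 should be stretched only modestly, and C8-S2 should still be long. The forecaster expected the isopropyl group on sulfur and the tert-butyl group on C8 to meet as sulfur closes onto C8, and that meeting should add some cost to the barrier. The forecaster argued that the ring of five atoms should be comfortable and that the bond being broken should be weak, so the added cost should stay contained. The forecaster concluded by naming a barrier, a distance for C6-O4, a distance for C8-S2 and an early transition state.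

The calculation now takes over, starting with the energies. For these, unless the sentence names something else, read every energy as free energy (low modes after Grimme, 1 atm) at ωB97M-V/def2-TZVP on geometries from B3LYP-D3(BJ)/def2-SVP in the gas phase and every barrier as measured from the reactant at its lowest located minimum. Between the two ends of the step the calculation places a reaction energy of -2.6 kcal/mol in free energy (low modes after Grimme, 1 atm) between the reactant and the product, each at its lowest located minimum at ωB97M-V/def2-TZVP//B3LYP-D3(BJ)/def2-SVP in the gas phase. At this level the step is less downhill than the forecaster judged. Reaching the saddle point takes a barrier that comes to 22.2 kcal/mol in free energy (low modes after Grimme, 1 atm) above the reactant at its lowest located minimum at ωB97M-V/def2-TZVP//B3LYP-D3(BJ)/def2-SVP in the gas phase. The blind forecast of 18.0 kcal/mol for the barrier in free energy (low modes after Grimme, 1 atm) above the reactant at its lowest located minimum at ωB97M-V/def2-TZVP//B3LYP-D3(BJ)/def2-SVP in the gas phase proved 4.2 kcal/mol too low.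

The saddle point itself has a single imaginary frequency of 266i cm-1, and the path has a single stage. Along that mode, C6-O4 makes up 73% of the stretching of the two forming and breaking bonds in the imaginary mode, and C8-S2 makes up 27% of the stretching of the two forming and breaking bonds in the imaginary mode. The bond to be broken enters the path with C6-O4 at 1.43 Å at the reactant end of the path; the saddle point has C6-O4 at 1.94 Å at the transition state. For this carbon-oxygen distance, the forecast of 1.90 Å for C6-O4 proved 0.04 Å too short, which counts as a hit. The product carries C8-S2 at 1.86 Å at the product end of the path, and the saddle point has C8-S2 at 2.34 Å at the transition state. The forecast of 2.40 Å for C8-S2 proved 0.06 Å too long, which counts as a hit.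

Distances give way to the bonding at the saddle point. For this, by bond order is meant the Wiberg bond order in the IAO basis, by charge the IAO charge, at B3LYP-D3(BJ)/def2-SVP. The calculation assigns a C6-O4 bond order of 0.44 at the transition state and a C8-S2 bond order of 0.39. Along the chain of reacting atoms the saddle point also has a C7-C6 bond order of 1.45, an O4-S2 bond order of 1.13 and a C8-C7 bond order of 2.29.

The charges begin with O4 with a charge of -0.50 e at the reactant end of the path and S2 with a charge of 0.30 e. The saddle point then has O4 with a charge of -0.67 e at the transition state and S2 with a charge of 0.64 e. The methylene carbon pairs C6 with a charge of -0.04 e at the reactant end of the path with C6 with a charge of -0.15 e at the transition state.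

What remains is the position of the saddle point along the path. C8-S2 has made 49% of its change in bond order, and C6-O4 has made 55% of its change in bond order. On average the two forming and breaking bonds stand at 52% of their change in bond order. Concerning the look of this structure, the blind forecast that the transition state would be early does not hold: the saddle point is central.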